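What exactly is drawn, and what can be trusted from the drawing alone? The step is drawn as `CC(C)[C@@H:6]1[C:7](C)=[CH:8][S:4]1>>CC(C)/[CH:6]=[C:7](\C)[CH:8]=[S:4]`.

On the left stands a four-membered ring of S4, C6, C7 and C8. C6 carries an isopropyl group and one hydrogen and is bonded to the sulfur. C7 carries a methyl group. C8 carries one hydrogen, is bonded to the sulfur as well and is doubly bonded to C7. On the right the ring is gone: an open chain runs from the isopropyl group through C6, C7 and C8 and ends at S4, with the methyl group still on C7. What must change to get from one drawing to the other? S4-C6 breaks. S4-C8 rises to a double bond, C7-C6 rises to a double bond, and C8-C7 drops to a single bond.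

As drawn, from left to right, this step is a four-electron ring opening of a 2H-thiete.

The drawing puts no price on any of this. What has to be known for a price? The structures come from the calculation: the saddle point and the minima on both sides were optimised at B3LYP-D3(BJ)/def2-SVP in the gas phase, and each other level named here is a single point on those geometries. As a convention for what comes, unless something else is named, an energy here is an electronic energy at B3LYP-D3(BJ)/def2-SVP in the gas phase and a barrier is counted from the reactant at its lowest located minimum. Two questions stay open. How far does the barrier shift from level to level on these fixed geometries? And which way does each shift go?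

Begin with the first shift. In electronic energy in the gas phase, the change from B3LYP-D3(BJ)/def2-SVP to B3LYP/6-31G(d)//B3LYP-D3(BJ)/def2-SVP lowers the barrier, counted from the reactant at its lowest located minimum, by 1.5 kcal/mol. What is the next shift? In electronic energy in the gas phase, the change from B3LYP-D3(BJ)/def2-SVP to ωB97X-D/6-311+G(d,p)//B3LYP-D3(BJ)/def2-SVP raises the barrier, counted from the reactant at its lowest located minimum, by 4.3 kcal/mol. A sceptic then asks for the one after it. In electronic energy in the gas phase, the change from B3LYP-D3(BJ)/def2-SVP to ωB97X-D/def2-TZVP//B3LYP-D3(BJ)/def2-SVP raises the barrier, counted from the reactant at its lowest located minimum, by 5.4 kcal/mol. One shift is left to test. In electronic energy in the gas phase, the change from B3LYP-D3(BJ)/def2-SVP to ωB97M-V/def2-TZVP//B3LYP-D3(BJ)/def2-SVP raises the barrier, counted from the reactant at its lowest located minimum, by 5.6 kcal/mol.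

A shift alone leaves nothing to quote. What are the barriers themselves, taken in the same order? The starting figure is a barrier of 23.4 kcal/mol in electronic energy above the reactant at its lowest located minimum at B3LYP-D3(BJ)/def2-SVP in the gas phase. Next stands a barrier of 21.9 kcal/mol in electronic energy above the reactant at its lowest located minimum at B3LYP/6-31G(d)//B3LYP-D3(BJ)/def2-SVP in the gas phase. Then comes a barrier of 27.7 kcal/mol in electronic energy above the reactant at its lowest located minimum at ωB97X-D/6-311+G(d,p)//B3LYP-D3(BJ)/def2-SVP in the gas phase. The basis set changes for a barrier of 28.8 kcal/mol in electronic energy above the reactant at its lowest located minimum at ωB97X-D/def2-TZVP//B3LYP-D3(BJ)/def2-SVP in the gas phase. The series closes with a barrier of 29.0 kcal/mol in electronic energy above the reactant at its lowest located minimum at ωB97M-V/def2-TZVP//B3LYP-D3(BJ)/def2-SVP in the gas phase.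

One thing is still unasked: where does the open chain stand against the ring, level by level? The calculation starts from a reaction energy that comes to -7.2 kcal/mol in electronic energy between the reactant and the product, each at its lowest located minimum at B3LYP-D3(BJ)/def2-SVP in the gas phase. Next stands a reaction energy that comes to -10.1 kcal/mol in electronic energy between the reactant and the product, each at its lowest located minimum at B3LYP/6-31G(d)//B3LYP-D3(BJ)/def2-SVP in the gas phase. Then comes a reaction energy that comes to -3.7 kcal/mol in electronic energy between the reactant and the product, each at its lowest located minimum at ωB97X-D/6-311+G(d,p)//B3LYP-D3(BJ)/def2-SVP in the gas phase. The basis set changes for a reaction energy that comes to -2.8 kcal/mol in electronic energy between the reactant and the product, each at its lowest located minimum at ωB97X-D/def2-TZVP//B3LYP-D3(BJ)/def2-SVP in the gas phase. The series closes with a reaction energy that comes to -2.3 kcal/mol in electronic energy between the reactant and the product, each at its lowest located minimum at ωB97M-V/def2-TZVP//B3LYP-D3(BJ)/def2-SVP in the gas phase.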